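`C[C:4]([CH:8]=[CH2:2])=[CH2:7].O=C1CC[CH:6]=[C:5]1Br>>C[C:4]1=[CH:8][CH2:2][C@H:6]2CCC(=O)[C@@:5]2(Br)[CH2:7]1`

`F[C:4]([CH:8]=[CH2:2])=[CH2:7].O=C1CC[CH:6]=[C:5]1Br>>O=C1CC[C@H:6]2[CH2:2][CH:8]=[C:4](F)[CH2:7][C@@:5]12Br`

Taken from left to right as drawn, the one reaction is a Diels-Alder reaction and so is the other.

Both the methyl member and the fluoro member take the same ring ketone on the left-hand side: five ring atoms, bromine on C5, and a double bond between C6 and C5. Each pairs it with a diene, a chain of four carbons running C2, C8, C4, C7, with one double bond between C2 and C8 and another between C4 and C7. On the right-hand side of each reaction, one molecule stands in place of those two. It has two bonds that the left-hand side lacks: C2-C6 forms and C7-C5 forms. They close a six-membered ring of C2, C8, C4, C7, C5 and C6, which shares its C6-C5 edge with the ketone ring. C2-C8 drops to a single bond, C4-C7 drops to a single bond, and C6-C5 drops to a single bond, while C8-C4 rises to a double bond.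

The one changed group sits on C4: a methyl group in the methyl member, a fluorine atom in the fluoro member. On the left-hand side, C4 carries the double bond to C7; on the right-hand side, it carries the double bond to C8. On both sides the group stands on an atom whose bonds change, and C4 is bonded to C7, one end of the new bond C7-C5.

Reaction energies are ranked with their signs, the more negative being the lower, and not ranked at 1.0 kcal/mol or less apart; only the level changes; the reaction energies stay electronic and in the gas phase; structures are not part of the comparison: reactants and products are those optimised at B3LYP-D3(BJ)/def2-SVP for both levels; a reaction energy is, for both members, the difference between the separate, relaxed molecules of the two sides, left-hand side subtracted from right-hand side.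

At B3LYP-D3(BJ)/def2-SVP the reaction energy of the methyl member is -44.9 kcal/mol and that of the fluoro member -43.4 kcal/mol; the methyl member's reaction energy is the lower of the two, by 1.5 kcal/mol.

The methyl member has a reaction energy of -36.6 kcal/mol at B3LYP-D3(BJ)/def2-TZVP, the fluoro member one of -35.3 kcal/mol; the methyl member's reaction energy is the lower of the two, by 1.3 kcal/mol.

The difference, the fluoro member's reaction energy less the methyl member's, is itself a reaction energy: that of a formal exchange, the fluoro member's reaction run forwards and the methyl member's run backwards.

The shifts from B3LYP-D3(BJ)/def2-SVP to B3LYP-D3(BJ)/def2-TZVP are +8.3 kcal/mol (the methyl member) and +8.1 kcal/mol (the fluoro member); that takes the difference from +1.5 kcal/mol to +1.3 kcal/mol: a change of 0.2 kcal/mol.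

For this class the count runs over 3,580 pairs, which draw on 3,825 reactions: this change of level shifts a reaction energy by 7.7 kcal/mol and the difference within a pair by 0.4 kcal/mol, median sizes; in eight pairs out of ten the difference changes by at most 0.9 kcal/mol; ranking is possible at B3LYP-D3(BJ)/def2-SVP for 2,304 pairs: at B3LYP-D3(BJ)/def2-TZVP the ranking comes out the same in 2,049, opposite in 27, too close to call in 228; this pair is part of that count.

On a further pair from this class, the difference at B3LYP-D3(BJ)/def2-TZVP can be put equal to the one at B3LYP-D3(BJ)/def2-SVP, a rule that is off by 0.9 kcal/mol or less eight times out of ten; of the 2,304 ranked pairs the ranking survives in 2,049; the 0.4 kcal/mol of a difference compares with 7.7 kcal/mol for a reaction energy on its own: at least double; the accuracy of either level is not what these counts test.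

Carried over unchanged, this pair's difference would be off by 0.2 kcal/mol, within the 0.9 kcal/mol allowed; the ranking is the same both times: the methyl member lies lower at B3LYP-D3(BJ)/def2-SVP and at B3LYP-D3(BJ)/def2-TZVP.

How often such an estimate holds was counted on some computed cases of the class; for further cases it may hold less often.

With the geometries unchanged, a better level, ωB97M-V/def2-TZVP, gives reaction energies of -45.2 kcal/mol for the methyl member and -44.0 kcal/mol for the fluoro member.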